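Two bonds must form and two must break in `[BH3-:4][NH3+:2].C[C:1](Cc1ccccn1)=[O:5]>>[BH2:4][NH2:2].C[C@H:1](Cc1ccccn1)[OH:5]`: H2-O5 and H4-C1 are the new bonds, while H2-N2 and B4-H4 are lost. H2 and H4 each change partner. H4 leaves B4 and ends on C1; H2 leaves N2 and ends on O5.

The left-hand partner, `[BH3-:4][NH3+:2]`, carries three hydrogens on boron and three on nitrogen, with a formal minus charge on B4 and a formal plus charge on N2. The other partner is a ketone whose carbonyl carbon C1 bears a methyl group and a methylene group. That methylene group is attached to a pyridine ring at the ring carbon next to the ring nitrogen. The ring has six atoms, none of them labelled, and it stands apart from the bonds that change.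

C1-O5 drops to a single bond, and O5 ends as the oxygen of a hydroxyl group holding the former H2. C1 ends with four different neighbours: the methyl group, the methylene group, O5 and the former H4. The alcohol `C[C@@H](O)Cc1ccccn1` is drawn as one enantiomer. On the other side, boron and nitrogen each end with two hydrogens, and the formal charges are gone from the drawn product `[BH2:4][NH2:2]`. B4 stays attached to N2, drawn with a single line at both ends of the reaction. The changes at these atoms belong to one step, which passes through one saddle point. The question that remains is how high that saddle point stands.

Each number in a solvent rests on single points at the gas-phase geometries, in electronic energy at B3LYP-D3(BJ)/def2-SVP, and is set against the gas phase; the barrier is counted from the complex of the two partners; up to 0.5 kcal/mol counts as about the same. The calculation finds a barrier of 16.6 kcal/mol in the gas phase. With the conductor-like model, acetonitrile raises the barrier by 1.8 kcal/mol; toluene raises it by 1.0 kcal/mol. With SMD, acetonitrile raises the barrier by 3.2 kcal/mol; toluene raises it by 1.7 kcal/mol. Between the conductor-like model and SMD the barrier differs most for acetonitrile: by 1.4 kcal/mol, SMD's being the higher. Charges are IAO charges. The named atoms are, as drawn, the boron B4, the nitrogen N2, the carbonyl carbon C1, the carbonyl oxygen O5 and the two moving hydrogens H2 and H4; at them H2-N2 and B4-H4 break, H2-O5 and H4-C1 form, and C1-O5 drops to a single bond. At the transition state the named atoms bear about as much charge, signs aside, as at the reactant end of the path. Of every 100 steps computed alike whose named atoms bear about as much charge, signs aside, at the transition state, acetonitrile in the conductor-like model lowers the barrier in 51, leaves it about the same in 33 and raises it in 16: this step is one of the 16 with the higher barrier; in SMD acetonitrile raises this step's barrier.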